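`C[O:6][C:3][CH3:2]`

A methoxy group and a methyl group stand on the carbene carbon C3 of the reactant in `C[O:6][C:3][CH3:2]>>C[O:6][CH:3]=[CH2:2]`. As drawn, from left to right, this step is a 1,2-shift of hydrogen in a singlet carbene. The reactant is a neutral open chain of four heavy atoms: the methyl carbon C2, then C3, then O6, then the methyl carbon of the methoxy group. It contains no ring and no formal charge. C3 has two neighbours, C2 and O6, and bears no hydrogen, so it has two bonds as drawn. C2 is bonded to C3 and to three hydrogens. One of these hydrogens is the named H2, and the other two carry no label and stay on C2 in the product. O6 has two single bonds, one to C3 and one to the methyl group of the methoxy unit, and that methyl group stands outside the bonds that change. The atom that changes its partner is H2, and its old and new partners, C2 and C3, are directly bonded to each other. H2-C2 breaks and H2-C3 forms in the same step. C2-C3 rises to a double bond. C3-O6 is drawn as a single bond on both sides of the arrow. Reactant and product hold the same atoms, and both are neutral. The product, `[CH2:2]=[CH:3][O:6]C`, is methyl vinyl ether: new in it are the H2-C3 bond and the C2-C3 double bond, so that C3 now bears the former H2 and O6 and C2 is a methylene end. The geometries come from B3LYP-D3(BJ)/def2-SVP; the barriers, electronic energies in the gas phase, count from the reactant at its lowest located minimum. Between B3LYP/def2-SVP and B3LYP-D3(BJ)/def2-SVP this step's barrier moves by +0.2 kcal/mol: from 21.9 kcal/mol to 22.1 kcal/mol. The 117 steps of its class computed alike show +0.3 kcal/mol in the median for that change, eight of ten between 0.0 kcal/mol and +1.3 kcal/mol: this step lies inside that span. The class's median move, +0.3 kcal/mol, is small: what counts on a next step of this class computed alike is the allowance: the barrier at B3LYP/def2-SVP with the median added came within 1.0 kcal/mol of the barrier at B3LYP-D3(BJ)/def2-SVP in eight of ten or more of these steps. On this step itself 21.9 kcal/mol with the median added gives 22.2 kcal/mol, 0.1 kcal/mol from the 22.1 kcal/mol at B3LYP-D3(BJ)/def2-SVP: within that allowance; taken as it is, the barrier at B3LYP/def2-SVP misses that at B3LYP-D3(BJ)/def2-SVP by 0.2 kcal/mol; this step is itself among the 117 steps counted.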